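`C[C:9]1=[C:2](c2ccc(C#N)cc2)[CH2:1][O:8][S@:6](=O)[CH2:4]1`

The ring in which the bonds change holds six atoms: C1, O8, S6, C4, C9 and C2, closed by the bond from C2 back to C1. S6 carries a second oxygen outside this ring, C9 a methyl group and C2 a para-cyanophenyl group. The step as drawn is `C[C:9]1=[C:2](c2ccc(C#N)cc2)[CH2:1][O:8][S@:6](=O)[CH2:4]1>>C[C:9]([C:2](c1ccc(C#N)cc1)=[CH2:1])=[CH2:4].O=[S:6]=[O:8]`. As drawn, from left to right, this step is a retro-hetero-Diels-Alder loss of sulfur dioxide from a sultine to a diene.

Which bonds change on the way across? Two bonds break: C4-S6 and C1-O8. C4-C9 rises to a double bond, and C2-C1 rises to a double bond as well. C9-C2 drops to a single bond. O8-S6 rises to a double bond, which gives the departing sulfur dioxide its second double bond. The carbon chain C4, C9, C2, C1 stays behind as the diene, with a methylene end at C4 and another at C1.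

How high is the saddle point between these two ends, and what does that height stand on? A barrier is a difference, so it needs a kind of energy, a zero, a level and a medium. What follows is electronic energy at ωB97M-V/def2-TZVP on geometries from B3LYP-D3(BJ)/def2-SVP in the gas phase wherever nothing else is named, with each barrier counted from the reactant at its lowest located minimum. With that convention in place, the step faces a 26.6 kcal/mol barrier in electronic energy above the reactant at its lowest located minimum at ωB97M-V/def2-TZVP//B3LYP-D3(BJ)/def2-SVP in the gas phase.

Does the count change with its starting point? The minimum at the reactant end of the path is a starting point of its own. The same saddle point carries a 24.7 kcal/mol barrier in electronic energy above the minimum at the reactant end of the path at ωB97M-V/def2-TZVP//B3LYP-D3(BJ)/def2-SVP in the gas phase.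

And if the geometries stay as they are and only the level of theory changes? On the geometries optimised at B3LYP-D3(BJ)/def2-SVP, the saddle point's and those of the minima on both sides, the barrier in electronic energy above the reactant at its lowest located minimum in the gas phase comes to 21.0 kcal/mol at B3LYP-D3(BJ)/def2-SVP, 30.1 kcal/mol at M06-2X/6-31G(d), 25.9 kcal/mol at ωB97X-D/def2-TZVP and 26.6 kcal/mol at ωB97M-V/def2-TZVP.

How far does each of these stand from the level that produced the geometries? One comparison reads like this: set against B3LYP-D3(BJ)/def2-SVP, M06-2X/6-31G(d)//B3LYP-D3(BJ)/def2-SVP raises the barrier, counted from the reactant at its lowest located minimum, by 9.1 kcal/mol, both in electronic energy in the gas phase. Beside it comes a second comparison: set against B3LYP-D3(BJ)/def2-SVP, ωB97X-D/def2-TZVP//B3LYP-D3(BJ)/def2-SVP raises the barrier, counted from the reactant at its lowest located minimum, by 4.9 kcal/mol, both in electronic energy in the gas phase.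

Where does the step lead? It ends in the diene `C=C(C)C(=C)c1ccc(C#N)cc1` and sulfur dioxide `O=S=O`. The step has a reaction energy of 3.6 kcal/mol in electronic energy between the minima at the two ends of the path at ωB97M-V/def2-TZVP//B3LYP-D3(BJ)/def2-SVP in the gas phase. The same path has a reaction energy of 6.5 kcal/mol in electronic energy between the minima at the two ends of the path at B3LYP-D3(BJ)/def2-SVP in the gas phase. The transition state computed for this step is the exo one; the endo one lies lower in energy.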